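Question: which bonds have to be made and broken in `N#Cc1ccc([C@H:4]2[CH:9]=[CH:5][S:7]2)cc1>>N#Cc1ccc(/[CH:4]=[CH:9]/[CH:5]=[S:7])cc1`, and what stands on each side of the arrow?

The step drawn here, read from left to right, is a four-electron ring opening of a 2H-thiete.

The answer starts at S7-C4, which breaks. No new bond joins two atoms that are apart in the reactant; the other changes are changes of bond type along one chain of atoms. S7-C5 rises to a double bond, C9-C4 rises to a double bond, and C5-C9 drops to a single bond.

The reactant is a four-membered ring of one sulfur and three carbons. Its saturated ring carbon, C4, carries one hydrogen and a benzene ring and is drawn as a stereocentre. C9 and C5 each carry one hydrogen and share the double bond of the ring. The benzene ring bears a cyano group para to C4.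

The product is an open chain that runs C4, C9, C5, S7 and ends in a thiocarbonyl group, with S7 as its terminal atom. The benzene ring on C4 and the carbon C5 on C9 are drawn trans across the C9-C4 double bond. C4 is no stereocentre in this structure.

Both levels are run on one set of geometries, from B3LYP-D3(BJ)/def2-SVP; the comparison is of electronic energies in the gas phase; by reaction energy is meant the difference between the reactant and the product, each at its lowest located minimum. This step's reaction energy is -8.0 kcal/mol at M06-2X/def2-TZVP and -6.0 kcal/mol at ωB97M-V/def2-TZVP; that is a shift of +2.0 kcal/mol. For this class (106 counted steps), the median shift is +1.4 kcal/mol and eight of ten fall between +0.6 kcal/mol and +2.1 kcal/mol; this step is among those counted and lies inside that span. For a further step of this class, add 1.4 kcal/mol to its reaction energy at M06-2X/def2-TZVP to estimate the one at ωB97M-V/def2-TZVP, allowing 0.8 kcal/mol, as far as that span reaches from the median; the margin tells how well the one level can stand in for the other in this class, not how accurate either is; in this class the margin exceeds half of the median shift (0.8 kcal/mol against 1.4 kcal/mol): eight of ten counted steps shift the same way, by anything from +0.6 kcal/mol to +2.1 kcal/mol, so the rule gives the direction rather than the size. For this step the rule yields -8.0 kcal/mol plus 1.4 kcal/mol, that is -6.6 kcal/mol; at ωB97M-V/def2-TZVP the calculation gives -6.0 kcal/mol, 0.6 kcal/mol away, inside the margin; the rule aside, 2.0 kcal/mol separates the value at M06-2X/def2-TZVP from the value at ωB97M-V/def2-TZVP.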